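The two starting rings `C[c:8]1[cH:9][c:6](O)[c:4](O)o1` and `C[c:8]1[cH:9][c:6](O)[c:4](C)o1` differ in one group only: the substituent on C4 is a hydroxy group in one and a methyl group in the other. Everything else, including the methyl group on C8 and the hydroxy group on C6, is the same in both.

Where does the changed group sit relative to the reacting atoms? The reaction of the hydroxy member is `C[c:8]1o[c:4](O)[c:6](O)[cH:9]1>>C[C:8]12O[C:4]1(O)[C:6](O)=[CH:9]2`. C4 and C8 are the two ring carbons bonded to the ring oxygen, and the C4-C8 bond forms across the ring. The changed group stands directly on an atom that takes up a new bond.

How high is each barrier, and what does the exchange do to it? On the convention for energies: unless something else is named, an energy here is an electronic energy at ωB97M-V/def2-TZVP on geometries from B3LYP-D3(BJ)/def2-SVP in the gas phase, and a barrier is counted from the minimum at the reactant end of the path. According to the calculation, going from the methyl member to the hydroxy member lowers the barrier in electronic energy above the minimum at the reactant end of the path at ωB97M-V/def2-TZVP//B3LYP-D3(BJ)/def2-SVP in the gas phase by 6.1 kcal/mol, from 96.5 kcal/mol to 90.4 kcal/mol.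

Where does the step end in each case? At the product end of the path, the reaction energy in electronic energy between the minima at the two ends of the path at ωB97M-V/def2-TZVP//B3LYP-D3(BJ)/def2-SVP in the gas phase for the methyl member, 56.9 kcal/mol, is higher than that for the hydroxy member, 54.1 kcal/mol.

The changed group stands on C4. The bond to ask about at the saddle point is C4-C8. How long is it there? The optimised structures show a C4-C8 distance of 1.94 Å at the transition state of the hydroxy member and a C4-C8 distance of 1.97 Å at the transition state of the methyl member.

How far has that bond come in each member? A word on the measure: by bond order is meant the Wiberg bond order in the IAO basis, at B3LYP-D3(BJ)/def2-SVP. On that measure, the share of its change in bond order that C4-C8 has made at the transition state of the methyl member, 35%, is smaller than that at the transition state of the hydroxy member, 48%.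

Where along the path does each saddle point lie? In the calculation, the transition state of the hydroxy member is central, while the transition state of the methyl member is early.

Does the share of its change that C4-C8 has made go along with the barrier in this pair?

In this pair the lower barrier in electronic energy above the minimum at the reactant end of the path at ωB97M-V/def2-TZVP//B3LYP-D3(BJ)/def2-SVP in the gas phase goes with the larger share of its change in bond order that C4-C8 has made at the transition state.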